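How much of the barrier to moving a three-carbon chain from oxygen to sulfur depends on the aromatic ring held by that sulfur?

Two reactions pose the question. The oxazol-2-yl member runs `O=[S@@:9](c1ncco1)[O:7][CH2:8][CH:4]=[CH2:5]>>O=[S@:9](c1ncco1)([CH2:5][CH:4]=[CH2:8])=[O:7]`, and the 3-methoxyphenyl member runs `COc1cccc([S@@:9](=O)[O:7][CH2:8][CH:4]=[CH2:5])c1>>COc1cccc([S@:9](=O)([CH2:5][CH:4]=[CH2:8])=[O:7])c1`. In each, the new bond C5-S9 forms and C8-O7 breaks. C5-C4 drops to a single bond, C4-C8 rises to a double bond, and O7-S9 gains double-bond character. At the transition state, the reacting atoms form a ring of five atoms: S9, O7, C8, C4 and C5.

The one change sits directly on S9, an atom that gains a bond. Three questions are open. What happens to the barrier? What happens at the bonds that form and break? Where does each step end?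

The barrier comes first. The setting, unless another is named: electronic energy, ωB97M-V/def2-TZVP//B3LYP-D3(BJ)/def2-SVP, the gas phase, with a barrier measured from the reactant at its lowest located minimum. Going from the 3-methoxyphenyl member to the oxazol-2-yl member raises the barrier in electronic energy above the reactant at its lowest located minimum at ωB97M-V/def2-TZVP//B3LYP-D3(BJ)/def2-SVP in the gas phase by 4.2 kcal/mol, from 34.9 kcal/mol to 39.1 kcal/mol.

The group stands on S9. The bond to ask about next is therefore the one that S9 gains, C5-S9, and then the one that is lost at the other end of the ring, C8-O7. The charges are IAO charges and the bond orders are of Wiberg's kind, in the IAO basis, at B3LYP-D3(BJ)/def2-SVP. C8-O7 is further along than C5-S9 at the transition state of the oxazol-2-yl member, and C8-O7 is further along than C5-S9 at the transition state of the 3-methoxyphenyl member. Along the path, the transition state is central in both members.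

What charge does the atom bearing the group carry? The oxazol-2-yl member shows a charge of 1.47 e on S9 at the transition state of the oxazol-2-yl member, and the 3-methoxyphenyl member shows a charge of 1.45 e on S9 at the transition state of the 3-methoxyphenyl member. Elsewhere in the reacting ring, the two members are about the same in the mean share of their change in bond order that the two forming and breaking bonds have made, the charge on C5, the charge on C8, the charge on O7 and the synchronicity, all at the transition state.

Where does each step end? The products are `C=CCS(=O)(=O)c1ncco1` and `C=CCS(=O)(=O)c1cccc(OC)c1`, each with two oxygens and the chain on sulfur. The reaction energy in electronic energy between the reactant and the product, each at its lowest located minimum at ωB97M-V/def2-TZVP//B3LYP-D3(BJ)/def2-SVP in the gas phase for the 3-methoxyphenyl member, -12.6 kcal/mol, is lower than that for the oxazol-2-yl member, -8.6 kcal/mol.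

How far does the difference in barrier hang on the level of theory? The barrier in electronic energy above the reactant at its lowest located minimum at B3LYP-D3(BJ)/def2-SVP in the gas phase for the 3-methoxyphenyl member, 33.6 kcal/mol, is lower than that for the oxazol-2-yl member, 38.2 kcal/mol.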